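`CC(=O)[C@@H:5](C)[C:9]#[N:1]`

As drawn, every member of this series carries the same four things on C5: a hydrogen, a methyl group, the cyano group through C9, and one further group that varies. In the acetyl member the reaction is `CC(=O)[C@@H:5](C)[C:9]#[N:1]>>CC(=O)[C@@H:5](C)[N+:1]#[C-:9]`. The cyano carbon C9 is bonded to C5 in the reactant; in the product the nitrogen N1 holds that place, and C9 is the terminal atom with a formal negative charge beside a formally positive N1. Between the two drawings C5-N1 forms and C5-C9 breaks, while the triple bond between C9 and N1 is drawn on both sides. The stereocentre at C5 is drawn in reactant and product alike.

What differs sits directly on C5, next to both changing bonds. The atom attached to C5 is a carbon in every case, and the members can be grouped by what that carbon bears. In `CC(=O)[C@@H](C)C#N` it is a carbonyl carbon. In `CC(C)[C@@H](C)C#N` it is a branched carbon with two methyl groups, and in `C[C@@H](O)[C@@H](C)C#N` a branched carbon with one methyl and one hydroxyl group. In `CCC[C@@H](C)C#N` and `COC[C@@H](C)C#N` it is a methylene carbon, continued by an ethyl group in the one and by a methoxy oxygen in the other. Three members thus hold an oxygen atom near the reacting centre, and two are pure hydrocarbon groups.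

How high is the barrier, and how does it respond to this group? On conventions, barriers are counted from the reactant as the data set optimised it; unless something else is named they are given in electronic energy, in the gas phase, at ωB97X-D3/def2-TZVP. The energies at ωB97X-D3/def2-TZVP are those of the data set of Grambow, Pattanaik and Green; the set checked for each saddle point that the motion of the imaginary mode fits the bonds that change and reports no path followed down from any of them; bond orders, charges and any energy named at B3LYP-D3(BJ)/def2-SVP are ours, on the data set's geometries. For the carbonyl-bearing case the computed result is a barrier for the acetyl member of 59.9 kcal/mol in electronic energy at ωB97X-D3/def2-TZVP in the gas phase (above the reactant as the data set optimised it). Among the two branched groups, the barrier in electronic energy at ωB97X-D3/def2-TZVP in the gas phase (above the reactant as the data set optimised it) for the isopropyl member, 60.9 kcal/mol, and that for the 1-hydroxyethyl member, 61.3 kcal/mol, are about the same. Among the two methylene-linked groups, the barrier in electronic energy at ωB97X-D3/def2-TZVP in the gas phase (above the reactant as the data set optimised it) for the propyl member, 60.8 kcal/mol, and that for the methoxymethyl member, 60.5 kcal/mol, are about the same. Over all five the calculation leaves a range of 1.4 kcal/mol between the smallest and the largest value of the barrier in electronic energy at ωB97X-D3/def2-TZVP in the gas phase (above the reactant as the data set optimised it) in the series.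

Which other quantity varies from member to member? The reaction energy comes next: in rising order of the reaction energy in electronic energy at ωB97X-D3/def2-TZVP in the gas phase (between the two sides as the data set optimised them): the propyl member, 19.6 kcal/mol, and the isopropyl member, 19.7 kcal/mol, and the 1-hydroxyethyl member, 19.8 kcal/mol, and the methoxymethyl member, 19.9 kcal/mol, and the acetyl member, 20.2 kcal/mol, about the same.

Then the saddle point itself. Where does it stand between the two sides? Here the transition state is central in all five members. For the shares that describe each bond, by bond order is meant the Wiberg bond order in the IAO basis, at B3LYP-D3(BJ)/def2-SVP on the data set's geometries. In the acetyl case C5-N1 stands at 42% of its change in bond order at the transition state of the acetyl member, and C5-C9 stands at 51% of its change in bond order. With the isopropyl group C5-N1 stands at 44% of its change in bond order at the transition state of the isopropyl member, and C5-C9 stands at 57% of its change in bond order. What do the distances from C5 to the two atoms of the migrating group look like? The optimised saddle point has lengths of 1.85 Å for C5-N1 and 1.79 Å for C5-C9 at the transition state of the acetyl member. Its branched hydrocarbon counterpart has lengths of 1.85 Å for C5-N1 and 1.86 Å for C5-C9 at the transition state of the isopropyl member. The remaining three can be set beside these, and the saddle points show lengths of 1.84 Å for C5-N1 and 1.83 Å for C5-C9 at the transition state of the 1-hydroxyethyl member, lengths of 1.86 Å for C5-N1 and 1.84 Å for C5-C9 at the transition state of the propyl member, and lengths of 1.84 Å for C5-N1 and 1.81 Å for C5-C9 at the transition state of the methoxymethyl member.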